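The ketone `[O:9]=[C:5](c1ccccc1Cl)C(F)F` holds two groups on its carbonyl carbon C5: a difluoromethyl group and a 2-chlorophenyl ring, with the chlorine ortho to the ring carbon bonded to C5. Its partner, ethanol `C[CH2:1][OH:8]`, has a methyl group on C1, and O8 on C1 bears H8. The reaction as drawn is `C[CH2:1][OH:8].FC(F)[C:5](c1ccccc1Cl)=[O:9]>>C[CH:1]=[O:8].FC(F)[C@H:5](c1ccccc1Cl)[OH:9]`. H1-C5 and H8-O9 form; H1-C1 and O8-H8 break. C1-O8 rises to a double bond and C5-O9 drops to a single bond. In the second member, `[O:9]=[C:5](c1cc(F)cc(F)c1)C(F)F`, a 3,5-difluorophenyl ring takes the place of the 2-chlorophenyl ring, and the difluoromethyl group and ethanol stay as drawn. The group that varies therefore sits directly on C5, an atom that gains a bond.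

From the structures one would expect the barrier to depend on how electron-poor and how exposed C5 is. The forecaster reasoned that the two meta fluorines would pull density from C5 through the ring framework. The ortho chlorine should pull from close by, and it should also twist the ring out of the carbonyl plane in the ketone. The forecaster argued that this twist would take conjugation from the starting ketone. The transition state was thought to draw no benefit from conjugation at C5 anyway. The forecaster judged that the twist and the nearby pull would outweigh the double meta withdrawal. It concluded that the 2-chlorophenyl ketone should have the lower barrier and gave a figure for the gap.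

The level is ωB97M-V/def2-TZVP//B3LYP-D3(BJ)/def2-SVP in the gas phase, the energies are given in electronic energy and a barrier is counted from the separated molecules, unless something else is named. The blind forecast that the 2-chlorophenyl member would have the lower barrier holds: the barrier in electronic energy above the separated molecules at ωB97M-V/def2-TZVP//B3LYP-D3(BJ)/def2-SVP in the gas phase for the 3,5-difluorophenyl member, 26.2 kcal/mol, is higher than that for the 2-chlorophenyl member, 23.5 kcal/mol. On the size of the gap, the blind forecast of 1.5 kcal/mol for the gap by which the 2-chlorophenyl member would lie below the other, both barriers taken in electronic energy above the separated molecules at ωB97M-V/def2-TZVP//B3LYP-D3(BJ)/def2-SVP in the gas phase, came out 1.2 kcal/mol too small, which counts as a hit. Between the two members, the barrier in electronic energy above the separated molecules at ωB97M-V/def2-TZVP//B3LYP-D3(BJ)/def2-SVP in the gas phase of the 3,5-difluorophenyl member lies 2.7 kcal/mol above that of the 2-chlorophenyl member.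

The transition states come next. For these structures, by bond order is meant the Wiberg bond order in the IAO basis, by charge the IAO charge, at B3LYP-D3(BJ)/def2-SVP. The transition state is central in both members. The varied ring stands on C5, the atom that receives H1. The bonds to ask about are therefore H1-C5 and H1-C1, and then the bonds of H8. The 2-chlorophenyl member shows lengths of 1.33 Å for H1-C5 and 1.26 Å for H8-O9 and 1.36 Å for H1-C1 and 1.13 Å for O8-H8 at the transition state of the 2-chlorophenyl member. The 3,5-difluorophenyl member shows lengths of 1.33 Å for H1-C5 and 1.22 Å for H8-O9 and 1.35 Å for H1-C1 and 1.16 Å for O8-H8 at the transition state of the 3,5-difluorophenyl member. Across the pair, the two members are about the same in the H1-C5 distance, the H1-C1 distance, the charge on H1, the charge on C1, the charge on O8, the charge on H8, the charge on C5 and the charge on O9, all at the transition state. For the bond that forms at O9, H8-O9 at the transition state of the 2-chlorophenyl member, 1.26 Å, is longer than that bond at the transition state of the 3,5-difluorophenyl member, 1.22 Å.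

Bond by bond, H1-C1 and H1-C5 are about equally far along at the transition state of the 2-chlorophenyl member, and at the transition state of the 2-chlorophenyl member, H8-O9 and O8-H8 are about equally far along. H1-C1 and H1-C5 are about equally far along at the transition state of the 3,5-difluorophenyl member, and H8-O9 and O8-H8 are about equally far along at the transition state of the 3,5-difluorophenyl member. Across the two hydrogens, H1-C5 and H8-O9 are about equally far along at the transition state of the 3,5-difluorophenyl member, and H1-C5 and O8-H8 are about equally far along at the transition state of the 3,5-difluorophenyl member.

The step ends in acetaldehyde `CC=O` and the alcohol `O[C@@H](c1ccccc1Cl)C(F)F` or its 3,5-difluorophenyl counterpart `O[C@H](c1cc(F)cc(F)c1)C(F)F`. At that end of the path, the reaction energy in electronic energy between the separate, relaxed molecules of the two sides at ωB97M-V/def2-TZVP//B3LYP-D3(BJ)/def2-SVP in the gas phase for the 2-chlorophenyl member, -7.3 kcal/mol, is lower than that for the 3,5-difluorophenyl member, -3.9 kcal/mol. For the level of the geometries alone, the barrier in electronic energy above the separated molecules at B3LYP-D3(BJ)/def2-SVP in the gas phase for the 3,5-difluorophenyl member, 17.3 kcal/mol, is higher than that for the 2-chlorophenyl member, 14.0 kcal/mol.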